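`C[C:8](=N)[CH3:6].C[C-:5]=[N+:2]=[N:7]N`

Student: How high is the barrier when the methyl group C6 is handed from the imine to the charged partner, and how close did a guess from the structures alone come?

Tutor: Let us begin with what the forecaster could see. It saw the two reactants, `C[C:8](=N)[CH3:6]` and `C[C-:5]=[N+:2]=[N:7]N`, the product `[H]/N=[C:8](\C)[N:7](N)[N:2]=[C:5](C)[CH3:6]`, and the list of bonds that change. It saw no number of any calculation: no energy, no length, no bond order.

The drawn structures say this much. In the reactants C6 is a methyl carbon on C8, the carbon of the carbon-nitrogen double bond. In the other reactant C5 carries a formal negative charge and N2 a formal positive one, and N7 bears the amino group. C6-C5 forms, N7-C8 forms, and C6-C8 breaks. In the product no formal charges are drawn, and C8 keeps its double bond to nitrogen. The reacting atoms C5, N2, N7, C8 and C6 form a ring of five at the saddle point.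

From there the forecaster reasoned as follows. The forecaster thought that a saturated methyl group has no lone pair and no pi system to support a bridging position. It reasoned that C6 would have to sit between its two carbons with both partial bonds long, and that this should be costly. The forecaster argued that C8 would have to take in N7 while the departing methyl was still attached. On the barrier it therefore expected a value above those of ordinary additions to imines. The forecaster pictured a stretched C6-C8 bond and a long N7-C8 contact. It expected a geometry intermediate between the two sides.

Now the calculation, geometry before energy. The saddle point shows lengths of 2.11 Å for C6-C5 and 1.67 Å for N7-C8 and 1.83 Å for C6-C8 at the transition state. For what comes next, by bond order is meant the Wiberg bond order in the IAO basis, by charge the IAO charge, at B3LYP-D3(BJ)/def2-SVP on the data set's geometries. On how far the bonds have changed: N7-C8 has made 67% of its change in bond order at the transition state, and C6-C8 has made 37% of its change in bond order. For the bond that takes up the methyl group, C6-C5 has made 34% of its change in bond order. The calculation also gives a bond order of 1.15 for N7-N2. Over the set, the three forming and breaking bonds have made 46% of their change in bond order on average.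

The question of height needs a convention: energies are given in electronic energy at B3LYP-D3/TZVP in the gas phase, unless something else is named, and a barrier is counted from the separate reactants, each as the data set optimised it on its own. The RGD1 data set reports no path followed from this saddle point at a DFT level; it assigned the saddle point to this reaction with a trained classifier; the energies, at B3LYP-D3/TZVP, are the set's own, and the bond orders and charges are ours, at B3LYP-D3(BJ)/def2-SVP on the set's geometries. For the climb the calculation gives a 58.7 kcal/mol barrier in electronic energy at B3LYP-D3/TZVP in the gas phase (above the separate reactants, each as the data set optimised it on its own). Between the two sides it gives a reaction energy in electronic energy at B3LYP-D3/TZVP in the gas phase (between the molecules of the two sides, each as the data set optimised it on its own) that comes to -46.5 kcal/mol. For the way back it gives a reverse barrier of 105.2 kcal/mol in electronic energy at B3LYP-D3/TZVP in the gas phase (above the product as the data set optimised it on its own).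

That leaves the verdicts, item by item. On the height: the blind forecast of 46.0 kcal/mol for the barrier in electronic energy at B3LYP-D3/TZVP in the gas phase (above the separate reactants, each as the data set optimised it on its own) came out 12.7 kcal/mol too low. On the new bond to nitrogen: the blind forecast of 1.95 Å for N7-C8 at the transition state came out 0.28 Å too long. On the bond to the departing methyl group: the forecast of 2.15 Å for C6-C8 came out 0.32 Å too long. On the look of the saddle point: the blind forecast that the transition state would be central holds: the saddle point is central.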